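`[CH2:2]=[CH2:5].[H]/N=C/[C:7](=[C:12]=N)[CH3:10]`

I look at the two reactants first. One is `[H]/[N:11]=[CH:8]/[C:7](C)=[C:12]=[NH:4]`. C12 sits between C7 and N4 with a double bond drawn to each. C7 also carries a methyl group and C8, and C8 is doubly bonded to N11. The other reactant is plain ethylene, `C=[CH2:5]`.

Now the fork. On channel 3 the whole change is `[H]/[N:11]=[CH:8]/[C:7](C)=[C:12]=[NH:4].C=[CH2:5]>>[H]/[N:4]=[C:12](\[C:7](C)=[CH:8]/[NH2:11])[CH:5]=C`. C12-C5 forms. N11-H5 forms. C5-H5 breaks. Six of the seven named atoms make a ring at the transition state, and N4 is the one outside it. Channel 1 changes the same bonds. Its product is `[H]/N=C(C=C)/C(C)=C\N`, that of channel 3 is `[H]/N=C(C=C)\C(C)=C/N`, and the two differ in how the double bonds are drawn. Channel 2 uses the methyl group, which carries the label C10 there: `[CH2:2]=[CH2:5].[H]/N=C/[C:7](=[C:12]=N)[CH3:10]>>[H]/N=C/[C:7](/[C:12](=N\[H])[CH2:5][CH3:2])=[CH2:10]`. C5-C12 forms. C2-H10 forms. C10-H10 breaks. Here the reacting atoms form a ring of six atoms.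

What would one expect from the drawings alone? The forecaster reasoned that the methyl hydrogen of channel 2 is allylic, and it thought that its bond to carbon would be weak and well aligned. It expected that this channel would have the lowest barrier. The forecaster argued that channels 1 and 3 must take a vinylic hydrogen from ethylene, and it judged that bond to be strong and stiff. It expected the ring of these two channels to be more distorted. Between the two, the forecaster thought that the hydrogen on N4 would be pressed against the groups on C7 on channel 3. Channel 1 should therefore come below channel 3.

I need a convention before any energy: energies are given in electronic energy at B3LYP-D3/TZVP in the gas phase, unless something else is named, and a barrier is counted from the separate reactants, each as the data set optimised it on its own. The energies are the RGD1 data set's own, at B3LYP-D3/TZVP; the set assigned each saddle point to its reaction with a trained classifier and reports no path followed from any of them at a DFT level; bond orders and charges are ours, at B3LYP-D3(BJ)/def2-SVP on the data set's geometries. The three barriers: the blind forecast that the barriers would rise in the order channel 2, channel 1 and channel 3 holds as far as the calculation tells them apart: in rising order of the barrier in electronic energy at B3LYP-D3/TZVP in the gas phase (above the separate reactants, each as the data set optimised it on its own): channel 2, 33.3 kcal/mol, and channel 1, 33.6 kcal/mol, about the same; channel 3, 36.8 kcal/mol.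

I commit to the gaps next. For the close pair, the barrier in electronic energy at B3LYP-D3/TZVP in the gas phase (above the separate reactants, each as the data set optimised it on its own) of channel 2 and that of channel 1 lie 0.3 kcal/mol apart, which counts as about the same. As a verdict, channel 2 and channel 1 lie too close to name a winner. For the third channel, the barrier in electronic energy at B3LYP-D3/TZVP in the gas phase (above the separate reactants, each as the data set optimised it on its own) of channel 3 lies 3.5 kcal/mol above that of channel 2. The reaction energies come next: in rising order of the reaction energy in electronic energy at B3LYP-D3/TZVP in the gas phase (between the molecules of the two sides, each as the data set optimised it on its own): channel 1, -27.8 kcal/mol, and channel 3, -27.8 kcal/mol, and channel 2, -27.6 kcal/mol, about the same.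

Now I ask what sets the saddle points apart. One note on the measure: the bond orders are of Wiberg's kind, in the IAO basis, at B3LYP-D3(BJ)/def2-SVP on the data set's geometries. Channel 3 comes up: C12-C5 stands at 51% of its change in bond order at the transition state of channel 3, N11-H5 stands at 23% of its change in bond order, and C5-H5 stands at 30% of its change in bond order. Among these, C12-C5 is further along than N11-H5 at the transition state of channel 3, and at the transition state of channel 3, C5-H5 is less advanced than C12-C5. As for its place, the transition state of channel 3 is early.

I turn to channel 2: C5-C12 stands at 54% of its change in bond order at the transition state of channel 2, C2-H10 stands at 27% of its change in bond order, and C10-H10 stands at 29% of its change in bond order. Side by side, at the transition state of channel 2, C5-C12 is further along than C2-H10, and at the transition state of channel 2, C10-H10 is less advanced than C5-C12. For this one too, the transition state of channel 2 is early.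

Then channel 1: C12-C5 stands at 46% of its change in bond order at the transition state of channel 1, N11-H5 stands at 34% of its change in bond order, and C5-H5 stands at 40% of its change in bond order. In the mean, on average the three forming and breaking bonds stand at 40% of their change in bond order, and the transition state of channel 1 is central.

One measure puts all three next to each other: in rising order of the synchronicity at the transition state: channel 3, 0.76, and channel 2, 0.77, about the same; channel 1, 0.93.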